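How high is the barrier for `C/[C:5]([CH3:9])=[CH:4]/[CH:6]=[N:3]/c1ccc(C(=O)C(F)(F)F)cc1>>C[C:5](=[CH2:9])/[CH:4]=[CH:6]\[NH:3]c1ccc(C(=O)C(F)(F)F)cc1`, and where does the hydrogen stand at the top of it?

That is a good question to take slowly, and we can start with somebody who saw only the structures. The forecaster's first thought was that H9 would have to cross the whole unsaturated chain, from the methyl carbon at one end to the imine nitrogen at the other, in one continuous move.

Let us read the drawing together, because everything else rests on it. In the reactant, C5 carries two methyl groups, and C9 is the carbon of one of them. H9 is one of the three hydrogens on C9. C5-C4 is drawn double, C4-C6 single and C6-N3 double, and N3 carries an aryl ring with a trifluoroacetyl group at the para position. In the product, the former H9 sits on N3, and the other methyl group still stands on C5.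

Now count what has to change. One bond to hydrogen forms, H9-N3, and one breaks, H9-C9. Along the chain, C9-C5 rises to a double bond, C5-C4 drops to a single bond, C4-C6 rises to a double bond, and C6-N3 drops to a single bond.

As drawn, from left to right, this step is a [1,5] sigmatropic shift of hydrogen from a methyl group, cis to the imine carbon and facing the lone pair of nitrogen, to the nitrogen of a 1-azadiene, giving a dienamine.

Back to the forecaster and the height of the climb. The forecaster reasoned that the nitrogen end should take up the hydrogen readily, since its lone pair would be a good acceptor. It thought that this should lower the barrier somewhat against a carbon end. It also reasoned that the aryl ring should help the nitrogen by pulling electron density through the ring. The forecaster concluded with a single figure for the free-energy barrier.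

The geometry came next in its reasoning. The forecaster pictured the hydrogen roughly midway between carbon and nitrogen at the top. It reasoned that the bond to carbon would be the longer of the two, since a bond from nitrogen to hydrogen should be shorter than one from carbon to hydrogen. The chain bonds should have changed only in part at that point, which would put the transition state in the middle of the path.

Now we can open the calculation and take these items one at a time, beginning with the height. Energies are given in free energy (harmonic, 1 atm) at ωB97M-V/def2-TZVP//B3LYP-D3(BJ)/def2-SVP in the gas phase and a barrier is counted from the minimum at the reactant end of the path, unless something else is named. For this step the calculation gives a barrier that comes to 26.8 kcal/mol in free energy (harmonic, 1 atm) above the minimum at the reactant end of the path at ωB97M-V/def2-TZVP//B3LYP-D3(BJ)/def2-SVP in the gas phase. The blind forecast of 33.0 kcal/mol for the barrier in free energy (harmonic, 1 atm) above the minimum at the reactant end of the path at ωB97M-V/def2-TZVP//B3LYP-D3(BJ)/def2-SVP in the gas phase proved 6.2 kcal/mol too high. The step as a whole carries a reaction energy that comes to 2.3 kcal/mol in free energy (harmonic, 1 atm) between the minima at the two ends of the path at ωB97M-V/def2-TZVP//B3LYP-D3(BJ)/def2-SVP in the gas phase.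

Next comes the hydrogen itself, and we begin on the carbon side. The path opens with an H9-C9 distance of 1.10 Å at the reactant end of the path and arrives at an H9-C9 distance of 1.39 Å at the transition state. The forecast of 1.40 Å for H9-C9 proved 0.01 Å too long, which counts as a hit.

Then look across to the nitrogen side. The optimised saddle point has an H9-N3 distance of 1.33 Å. The forecast of 1.30 Å for H9-N3 proved 0.03 Å too short, which counts as a hit. The far end of the path then shows an H9-N3 distance of 1.02 Å at the product end of the path.

That leaves the last question: where on the path does the top lie? For this we need bond orders and charges, so here is what those words mean. Charges are IAO charges and bond orders are Wiberg bond orders in the IAO basis, at B3LYP-D3(BJ)/def2-SVP.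

Start with the two bonds to hydrogen, which show an H9-N3 bond order of 0.43 at the transition state and an H9-C9 bond order of 0.45. Move along the chain from the methyl end, and the first pair of bonds shows a C9-C5 bond order of 1.34 and a C5-C4 bond order of 1.40. The next pair shows a C4-C6 bond order of 1.39 and a C6-N3 bond order of 1.45.

The charges are best read one atom at a time, each in the reactant and then at the saddle point. The moving atom H9 has a charge of 0.16 e on H9 at the reactant end of the path, then a charge of 0.22 e on H9 at the transition state. The carbon it leaves, C9, has a charge of -0.40 e on C9 at the reactant end of the path, then a charge of -0.45 e on C9 at the transition state. The nitrogen that receives it, N3, has a charge of -0.28 e on N3 at the reactant end of the path, then a charge of -0.24 e on N3 at the transition state.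

Now put the progress of the two bonds to hydrogen into words. H9-N3 has made 49% of its change in bond order. H9-C9 has made 53% of its change in bond order, and on average the two forming and breaking bonds stand at 51% of their change in bond order. The same two bonds give a synchronicity of 0.96 at the transition state. At the transition state, H9-C9 and H9-N3 are about equally far along. Along the path the bonds change in one stage. The blind forecast that the transition state would be central holds: the transition state is central.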